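The forecaster thought first of a four-membered ring closure from two double bonds, and it expected such a closure to be uneven and polar. The structures are `[CH2:2]=[C:3](C)N` and `[O:7]=[C:6](O)O`, and the product is the oxetane `C[C@@:3]1(N)[CH2:2][C:6](O)(O)[O:7]1`. In the drawn reaction C2-C6 forms and C3-O7 forms. C3-C2 drops to a single bond, and C6-O7 drops to a single bond. The four reacting atoms make up the new ring. C3 carries an amino group and a methyl group, C2 is a methylene end, and C6 carries two hydroxyl groups.

The forecaster reasoned that the amino group on C3 would push electron density onto C2. It expected the attack of C2 on C6 to be the more advanced event at the transition state. The forecaster pictured C3 taking on iminium character, and it pictured O7 becoming alkoxide-like. The carbon-oxygen closure was therefore expected to come later and to be the longer contact at the saddle point. On the barrier, the forecaster argued that the two hydroxyl groups on C6 should blunt the electrophilic carbon. It also held that a polar transition state would get no help from a surrounding medium in the gas phase. Both thoughts led the forecaster to expect a demanding climb. On the position of the saddle point, the forecaster judged that a carbonyl group and an alkene would be traded for a small ring. It expected the step to be thermoneutral or to cost energy, and it concluded that the transition state should be late.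

Now to what the calculation gives. For the naming, partner A is `[CH2:2]=[C:3](C)N`, which bears C2 and C3, and partner B is `[O:7]=[C:6](O)O`, which bears C6 and O7. The geometry of the saddle point comes out with C2-C6 at 1.62 Å and C3-O7 at 2.39 Å at the transition state. The ring at the end of the path has a C2-C6 distance of 1.54 Å at the product end of the path and a C3-O7 distance of 1.49 Å. For the electronic description, the bond orders are of Wiberg's kind, in the IAO basis and the charges are IAO charges, at B3LYP-D3(BJ)/def2-SVP. By the calculation, the bond order of C3-O7 at the transition state, 0.10, is smaller than that of C2-C6, 0.79. Counted as progress, C2-C6 has made 83% of its change in bond order at the transition state, while C3-O7 has made 12% of its change in bond order. In the calculation, on average the two forming bonds stand at 48% of their change in bond order. The two former double bonds are described by a C3-C2 bond order of 1.06 and a C6-O7 bond order of 1.28. The calculation further finds that along the path the bonds change in one stage.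

How is the charge distributed? The calculation gives C3 with a charge of 0.14 e at the reactant end of the path and O7 with a charge of -0.52 e. At the saddle point it gives C3 with a charge of 0.34 e at the transition state and O7 with a charge of -0.74 e. Between the molecules, partner A has given up 0.64 e of charge at the transition state. On the orbital side the calculation finds that the gap from the HOMO of partner A to the LUMO of partner B at B3LYP-D3(BJ)/def2-SVP, 6.4 eV, is smaller than the gap from the HOMO of partner B to the LUMO of partner A at B3LYP-D3(BJ)/def2-SVP, 9.2 eV.

The energies come next, and energies are given in electronic energy at ωB97M-V/def2-TZVP//B3LYP-D3(BJ)/def2-SVP in the gas phase, unless something else is named, and a barrier is counted from the separated molecules. According to the calculation, the same saddle point gives a barrier in electronic energy above the separated molecules in the gas phase of 31.3 kcal/mol at B3LYP-D3(BJ)/def2-SVP, 32.1 kcal/mol at M06-2X/def2-TZVP and 30.4 kcal/mol at ωB97M-V/def2-TZVP. The climb can be split into the cost of deforming each molecule and the return from their contact. By the calculation, the electronic distortion energy of partner B at B3LYP-D3(BJ)/def2-SVP in the gas phase, 60.0 kcal/mol, is larger than that of partner A, 19.6 kcal/mol. Against this cost the calculation sets an electronic interaction energy of -48.2 kcal/mol between the two distorted partners at the transition state at B3LYP-D3(BJ)/def2-SVP in the gas phase.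

The guesses are then taken one by one. On the height of the climb, the blind forecast of 35.0 kcal/mol for the barrier in electronic energy above the separated molecules at ωB97M-V/def2-TZVP//B3LYP-D3(BJ)/def2-SVP in the gas phase came out 4.6 kcal/mol too high. On the carbon-carbon contact, the blind forecast of 1.90 Å for C2-C6 at the transition state came out 0.28 Å too long. On the carbon-oxygen contact, the forecast of 2.20 Å for C3-O7 came out 0.19 Å too short. On the place of the saddle point along the path, the blind forecast that the transition state would be late does not hold: the transition state is central.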